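The bonds to be made in `CCC[N-:4]/[N+:5](C)=[N:1]/C.Cl[C:3]#[CH:6]>>CCC[N:4]1[N:5](C)[N:1](C)[CH:6]=[C:3]1Cl` are N1-C6 and N4-C3, and the drawing breaks none. As drawn, from left to right, this step is a 1,3-dipolar cycloaddition of an azimine to an alkyne.

What does the azimine bring? In `CCC[N-:4]/[N+:5](C)=[N:1]/C` three nitrogen atoms form a chain. N4 carries the propyl group and a formal negative charge. N5, in the middle, carries a methyl group and a formal positive charge. N1 carries the other methyl group and is joined to N5 by a double bond.

What does the alkyne bring? In `Cl[C:3]#[CH:6]` a triple bond joins C3 and C6, with chlorine on C3 and hydrogen on C6.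

What comes out? The product `CCC[N:4]1[N:5](C)[N:1](C)[CH:6]=[C:3]1Cl` is a ring of five atoms, running N4, N5, N1, C6, C3, with no formal charge on any atom.

Which drawn bonds differ between the two sides? N1-N5 drops to a single bond. C6-C3, a triple bond in the alkyne, is a double bond in the ring.

Where does the chlorine stand? It is on the ring carbon bonded to the propyl-bearing N4, and the hydrogen is on the ring carbon bonded to the methyl-bearing N1.

One set of geometries, optimised at B3LYP-D3(BJ)/def2-SVP, serves both levels; the energies are electronic, in the gas phase; reaction energies are differences between the separate, relaxed molecules of the two sides. From B3LYP/def2-SVP to B3LYP-D3(BJ)/def2-SVP this step's reaction energy goes from -52.4 kcal/mol to -60.6 kcal/mol; the shift is -8.2 kcal/mol. Within the class, over 413 counted steps, the median shift is -8.1 kcal/mol, with eight of ten between -9.8 kcal/mol and -6.8 kcal/mol; this step, one of those counted, lies inside that span. With a further step of this class in hand, the estimate of the reaction energy at B3LYP-D3(BJ)/def2-SVP is the value at B3LYP/def2-SVP less 8.1 kcal/mol, give or take 1.7 kcal/mol, that span's farthest reach from its median; such a margin covers the move from one level to the other and says nothing of the error left at the second. On this step: -52.4 kcal/mol less 8.1 kcal/mol gives -60.5 kcal/mol; the value computed at B3LYP-D3(BJ)/def2-SVP is -60.6 kcal/mol, a gap of 0.1 kcal/mol, inside the margin.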